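Start at the reactant end of the path, before any bond has started to change, with the step as drawn: `CC(C)[C:5](=[O:2])[SiH3:3]>>CC(C)[C:5][O:2][SiH3:3]`. As drawn, from left to right, this step is a 1,2-shift of silicon from carbon to oxygen in an acylsilane.

The starting material is `CC(C)[C:5](=[O:2])[SiH3:3]`. Its centre is the carbonyl carbon, C5, which has three neighbours as drawn: O2 through a double bond, Si3 through a single bond, and the branching carbon of an isopropyl group through a single bond. C5 bears no hydrogen. O2 has C5 as its one partner at this end of the path. Si3 carries three hydrogens, with C5 as its fourth neighbour, so this is a plain silyl group with no carbon substituent on silicon. The isopropyl group is the one carbon substituent in the molecule. Its branching carbon stands right next to the reacting carbon and holds two methyl groups and one hydrogen. The reacting atoms are three: C5, O2 and Si3.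

Now go to the other end of the path. The product is `CC(C)[C]O[SiH3]`, and with its labels it reads `CC(C)[C:5][O:2][SiH3:3]`. Reading along the chain, the order of the heavy atoms is the isopropyl group, C5, O2, Si3. Three changes connect the two drawings. Si3-O2 forms, a new bond from silicon to the oxygen. Si3-C5 breaks, so silicon has left the carbon that carried it. C5-O2 drops to a single bond. As drawn, C5 ends up with two neighbours, the isopropyl group and O2, which makes it a carbene carbon with no hydrogen on it. O2 now has two single bonds, one to C5 and one to Si3. The isopropyl group stays on C5 from one end of the step to the other, and the three hydrogens stay on Si3. So one bond forms, one breaks, and one drops in order, all among the same three atoms. One molecule goes in and one molecule comes out, with the same atoms on both sides.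

Energies are electronic, at B3LYP-D3(BJ)/def2-SVP in the gas phase, counted from the minimum at the reactant end of the path; how far a bond has come means the share made of its change in Wiberg bond order between the path's two ends. 37.4 kcal/mol up to the saddle point, +35.5 kcal/mol from end to end of the path. The saddle point has Si3-O2 at 1.80 Å (bond order 0.49) and Si3-C5 at 2.10 Å (bond order 0.44). At the saddle point the two forming and breaking bonds have come 63% of their way on the mean; its class, 50 steps computed alike, has a median of 56%, with eight of ten from 50% to 62%: this step lies at the upper edge of that span, within a point of its end. Up to a reaction energy of +32.5 kcal/mol, their median, these steps make up the less uphill half, with saddle points at a median of 51%; the other half at 58%: in this class the bonds have come less far at the saddle points of the less uphill steps; this step is of the more uphill half. Three classes, computed alike and ordered by their median reaction energies, each with that median and, behind it, the median of how far the bonds have come at its saddle points: 59 steps of the kind a 1,3-dipolar cycloaddition of a nitrile oxide to a nitrile: -52.5 kcal/mol, 21%; 70 steps of the kind a ring closure of an alpha-diazoimine to a 1,2,3-triazole: -21.4 kcal/mol, 20%; this step's own class, 50 steps: +32.5 kcal/mol, 56%. In this step's class the bonds have come within 6 points of the class's median in eight of ten or more of the steps: so much to allow for on a next step of the class; less far the less uphill that next step is. With the geometries unchanged, a better level, ωB97M-V/def2-TZVP, gives this step a barrier of 30.2 kcal/mol and a reaction energy of +28.8 kcal/mol. At ωB97M-V/def2-TZVP the median reaction energy for this step's class would be about +26 kcal/mol in place of +32.5 kcal/mol.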